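What separates the barrier of this step in two kinds of calculation, and what allowance does a next step of its kind need?

Start with the groups on the drawing, an acetyl group and an isocyanate group side by side on one quaternary carbon: `C[C:8](=O)[C:6](C)(C)[N:9]=[C:2]=O>>C[C:8](=O)[N:9]1[C:2](=O)[C:6]1(C)C`. In this step, as in every member of its class, a carbon-carbon bond forms, a carbon-nitrogen bond forms, a carbon-carbon bond breaks and a carbon-nitrogen double bond becomes a single bond; the members are steps that start from one molecule, all from a public data set and recomputed here. In the steps of one class the same bonds change and the same ones share an atom; the members have at most 10 non-hydrogen atoms.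

Take the reactant atom by atom. It is an open-chain molecule with a single central carbon, C6, which bears two methyl groups, the acetyl carbon C8 and the nitrogen N9. C8 carries a methyl group and a carbonyl oxygen, and it is joined to the rest of the molecule through C6 alone. N9 is doubly bonded to C2, and C2 is doubly bonded to its oxygen, which gives the isocyanate group its linear chain of three heavy atoms. In the step, C6-C8 breaks and the acetyl group parts from C6. C8-N9 forms, a new bond from the acetyl carbon to the nitrogen. C6-C2 forms as well, and N9-C2 drops to a single bond. What is new in the product is a three-membered ring of N9, C2 and C6, an aziridinone, with the acetyl group now on N9 and the ring carbonyl at C2.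

Barriers from the minimum at the reactant end of the path, in electronic energy, in the gas phase, on geometries optimised at B3LYP-D3(BJ)/def2-SVP. -0.5 kcal/mol: by so much this step's barrier moves from B3LYP/def2-SVP, 82.3 kcal/mol, to B3LYP-D3(BJ)/def2-SVP, 81.8 kcal/mol. Of its class 101 steps are computed alike: for them that move has a median of -0.6 kcal/mol, and eight of ten lie between -1.7 kcal/mol and 0.0 kcal/mol: this step lies inside that span. The class's median move, -0.6 kcal/mol, is smaller than the allowance, so it is the allowance that counts; for a next step computed alike expect the barrier at B3LYP-D3(BJ)/def2-SVP within 1.1 kcal/mol of its barrier at B3LYP/def2-SVP plus the class's median: of the steps counted, eight of ten or more bear that out. This step's own barriers, 82.3 kcal/mol at B3LYP/def2-SVP and 81.8 kcal/mol at B3LYP-D3(BJ)/def2-SVP, differ by 0.5 kcal/mol; the class's median added gives a sum of 81.7 kcal/mol, 0.1 kcal/mol away: within the allowance. This step is itself among the 101 steps counted.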